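`N#CC[C@@H:1]1[CH2:7][C@H:3]2[CH:9]=[CH:8][C@@H:6]1[CH:10]=[CH:5]2>>N#CC[CH:1]=[CH2:7].[cH:3]1[cH:9][cH:8][cH:6][cH:10][cH:5]1`

`CC(=O)N(C)[C@@H:1]1[CH2:7][C@H:3]2[CH:9]=[CH:8][C@@H:6]1[CH:10]=[CH:5]2>>CC(=O)N(C)[CH:1]=[CH2:7].[cH:3]1[cH:9][cH:8][cH:6][cH:10][cH:5]1`

Read from left to right, both reactions drawn here are of one class: each is a retro-Diels-Alder loss of an alkene from a bicyclooctadiene to an arene.

Single change between the two: the group on C1. In the cyanomethyl member that group is a methylene carrying a cyano group; in the acetyl(methyl)amino member it is a nitrogen carrying a methyl and an acetyl group, and that nitrogen is what bonds to C1. The rest of the drawing is identical in both, so one account of the skeleton covers both.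

Skeleton: C3 and C6 are the bridgeheads, linked by three two-atom bridges. C9 and C8 form one bridge, doubly bonded. C10 and C5 form another, also doubly bonded. C7 and C1 form the saturated one, with C7 a plain methylene attached to C3 and C1 attached to C6.

The two bonds that break are C3-C7 and C6-C1, and no bond is made between atoms that were apart. The changed group sits directly on C1, an atom that loses a bond. C1-C7 rises to a double bond.

Products: C3, C9, C8, C6, C10 and C5 leave as benzene in both members. The second product is an alkene with C7 as its methylene end and the changed group still on C1.

The barriers are given at B3LYP-D3(BJ)/def2-SVP, in the gas phase, all of them; a barrier means, for both members, the height above the reactant at its lowest located minimum; the geometries come from B3LYP-D3(BJ)/def2-SVP for both kinds of energy, the harmonic frequencies from the same level; a gap is called only where it is larger than 1.0 kcal/mol; for the free energies every molecule counts as an ideal gas at 1 atm and 298.15 K.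

In electronic energy one finds a barrier of 28.6 kcal/mol for the cyanomethyl member and of 25.6 kcal/mol for the acetyl(methyl)amino member: the two lie 3.0 kcal/mol apart, and the acetyl(methyl)amino member has the lower barrier.

The cyanomethyl member's barrier stands at 25.7 kcal/mol and the acetyl(methyl)amino member's at 23.0 kcal/mol in free energy; the acetyl(methyl)amino member's is the lower by 2.7 kcal/mol.

From electronic energy to free energy the cyanomethyl member's barrier moves by -2.9 kcal/mol and the acetyl(methyl)amino member's by -2.6 kcal/mol; the acetyl(methyl)amino member's barrier less the cyanomethyl member's makes a gap of -3.0 kcal/mol before the change and of -2.7 kcal/mol after, a move of 0.3 kcal/mol.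

Taking the counted pairs of the class together, 130 pairs of 110 reactions, barriers move by 2.9 kcal/mol in the median, gaps by 0.2 kcal/mol, each taken without its sign; in eight of ten pairs the gap moves by 0.6 kcal/mol at most; where the gap is called in electronic energy, in 61 pairs, the order holds in free energy in 60, turns in none and is too close to call in 1; this pair is among those counted.

Should a further pair of this class come up, what the gap is in electronic energy serves as the estimate in free energy, and eight of ten stay within 0.6 kcal/mol of that; a single barrier is another matter: its median move, 2.9 kcal/mol, is at least twice the gap's, 0.2 kcal/mol; these numbers leave aside how near the harmonic treatment comes to the truth.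

Here the gap moves by 0.3 kcal/mol, which is within the allowance of 0.6 kcal/mol; the acetyl(methyl)amino member has the lower barrier in electronic energy and in free energy alike: the order holds.

How often such an estimate holds was counted on some computed cases of the class; for further cases it may hold less often.

The electronic barriers are better taken from ωB97M-V/def2-TZVP, which on the same geometries gives 35.6 kcal/mol for the cyanomethyl member and 32.9 kcal/mol for the acetyl(methyl)amino member.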